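What does one water molecule have to pay for the change we have on the board? Here it is, read from left to right: `[O:3]=[c:8]1[nH:1]c(S[C@@H](c2scc(-c3ccccc3)n2)C(=O)N)nc(c1C#N)-c1cccc(c1)C(F)(F)F.[OH2:6]>>C([C@@H](Sc1nc(-c2cc(ccc2)C(F)(F)F)c(C#N)[c:8]([n:1]1)[OH:3])c1nc(cs1)-c1ccccc1)(N)=O.[OH2:6]`. As drawn, the step is a proton shift from a nitrogen to the oxygen of the carbonyl group beside it, with water carrying the proton.

Let us take the drawing atom by atom. The substrate carries a six-membered ring with two ring nitrogens. On the left, N1 holds H1, and C8 holds O3 by a double bond. N1 is bonded to C8 and to the ring carbon that bears the sulfur. C8 is bonded to the ring carbon that bears the cyano group. The oxygen O6 holds H6 on the left and the former H1 on the right. So N1-H1 breaks, H6-O6 breaks, O3-H6 forms, H1-O6 forms, and C8-O3 turns into a single bond.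

That gives us some open questions. At the transition state, does each hydrogen sit closer to the atom it is leaving or to the atom it is joining? Which of the new bonds is the shorter there? How much double-bond character remains between C8 and O3? And what does all of this cost?

Let us look at lengths. The bonds that must break have N1-H1 measuring 1.03 Å at the path's reactant end and an H6-O6 distance of 0.98 Å at the reactant end. Those bonds then show N1-H1 of length 1.35 Å at the transition state and an H6-O6 distance of 1.12 Å at the saddle. Of the new bonds, H1-O6 in the transition structure, 1.17 Å, is shorter than O3-H6, 1.33 Å. Those new bonds have an O3-H6 length of 0.99 Å at the path's product end and an H1-O6 distance of 0.97 Å in the path's last minimum.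

Wiberg bond orders stem from GFN2-xTB. Around H1 we find a bond order of 0.34 for N1-H1 at the saddle and a bond order of 0.52 for H1-O6. Around H6 we find a bond order of 0.55 for H6-O6 and a bond order of 0.29 for O3-H6. The carbonyl bond carries a bond order of 1.44 for C8-O3.

That leaves the price. Structures and energies were computed with OrbMol v2, a neural network potential. The potential mimics ωB97M-V with def2-TZVPD. A small network taught on like steps at the potential's target DFT level adjusted the electronic energies and left the geometries unchanged. Barriers count from the complex of both partners, as gas-phase free energy (298 K and 1 atm, low modes after Grimme). For this proton shift the water pays an 11.0 kcal/mol barrier. Where does the step finish? The two sides close with a reaction energy that comes to 0.0 kcal/mol between the minima at either end, the products lying together as one complex. The barrier counts from a single arrangement and conformer of the partners, and a lower one is not ruled out. Thermal terms were taken from the potential without the correction.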